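Bonds to make and break, by atom label, in `C[c:2]1o[cH:7][c:8](N)[c:4]1N>>C[C:2]12O[CH:7]1[C:8](N)=[C:4]2N`. A class here gathers steps in which the same bonds change; in this step a carbon-carbon bond forms, an aromatic carbon-carbon bond becomes a double bond, two aromatic carbon-carbon bonds become single bonds and two aromatic carbon-oxygen bonds become single bonds; its fellow members are steps that start from one molecule, from a public data set, recomputed here. The sorting looks at the changing bonds and at which of them share an atom, at nothing beyond in the molecule; the members hold up to 10 non-hydrogen atoms.

One bond forms, C2-C7, and none breaks outright; the other changes are shifts of order among the ring carbons. The reactant `C[c:2]1o[cH:7][c:8](N)[c:4]1N` is a furan: a five-membered ring of one oxygen and four carbons, running C2, C4, C8, C7 and back through the oxygen to C2. C2 and C7 are the two carbons bonded to the oxygen, and C4 and C8 complete the ring. Drawn with localised bonds, the furan has double bonds at C2-C4 and C8-C7 and a single bond at C4-C8. C2 carries the methyl group, C7 carries a hydrogen, and C4 and C8 each carry an amino group. C2-C7 closes across the ring. C2-C4 drops to a single bond, C8-C7 drops to a single bond, and C4-C8 rises to a double bond. The product `C[C:2]12O[CH:7]1[C:8](N)=[C:4]2N` is a bicycle: a three-membered ring of C2, C7 and the oxygen, fused at the new bond to a four-membered ring of C2, C4, C8 and C7. The two amino groups sit on the new double bond.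

On geometries from B3LYP-D3(BJ)/def2-SVP throughout: electronic energies in the gas phase, with barriers from the minimum at the reactant end of the path. At B3LYP-D3(BJ)/def2-SVP this step's barrier is 93.2 kcal/mol, at ωB97M-V/def2-TZVP 90.6 kcal/mol: a move by -2.6 kcal/mol. Of its class 61 steps are computed alike: for them that move has a median of -2.3 kcal/mol, and eight of ten lie between -3.2 kcal/mol and -1.2 kcal/mol: this step lies inside that span. For a next step of this class computed alike: add the class's median to the barrier at B3LYP-D3(BJ)/def2-SVP and allow for 1.1 kcal/mol: in eight of ten or more of these steps the sum lay that near the barrier at ωB97M-V/def2-TZVP. Two distances for this step: 2.6 kcal/mol between its barriers at B3LYP-D3(BJ)/def2-SVP and at ωB97M-V/def2-TZVP as they stand, 0.3 kcal/mol once the median is added (90.9 kcal/mol): the latter is within the allowance. The 61 steps counted include this step.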